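The step is drawn as `CC(C)(O)[c:8]1o[n:1][c:7](C)[cH:2]1>>CC(C)(O)[C:8]12O[N:1]1[C:7](C)=[CH:2]2`. A carbon-nitrogen bond forms, an aromatic carbon-carbon bond becomes a double bond, an aromatic carbon-carbon bond becomes a single bond, an aromatic carbon-nitrogen bond becomes a single bond, an aromatic carbon-oxygen bond becomes a single bond and an aromatic nitrogen-oxygen bond becomes a single bond: this step and the other members of its class, steps that start from one molecule, taken from two public data sets and computed anew, share this pattern of bonds. For the class it counts which bonds change and which of them share an atom, nothing else in the molecule; no member has more than 10 non-hydrogen atoms.

On C8 of the isoxazole sits a tertiary alcohol side chain: one carbon that bears two methyl groups and a hydroxyl group. C8 is also the ring carbon bonded to the ring oxygen, and that oxygen is bonded in turn to N1, which carries no substituent. C7, on the other side of N1, bears a methyl group, and C2, the ring carbon between C7 and C8, bears the one ring hydrogen. The five-membered ring is drawn with a double bond C7-N1 and a double bond C8-C2, joined by the single bond C7-C2. C8 and N1 are not neighbours in this ring, and the new bond C8-N1 forms across it. C8-C2 drops to a single bond, C7-N1 drops to a single bond, and C7-C2 rises to a double bond. The product is bicyclic, with two new rings that share C8-N1: a three-membered ring of C8, N1 and the oxygen, and a four-membered ring of C8, N1, C7 and C2. C8 now bears four single bonds, to the side chain carbon, the oxygen, N1 and C2, and N1 bears three, to the oxygen, C8 and C7. The one double bond of the product, C7-C2, carries the methyl group on C7 and the hydrogen on C2.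

B3LYP-D3(BJ)/def2-SVP for energies, geometries and harmonic frequencies alike, an ideal gas at 298.15 K and 1 atm; in this class one molecule passes through the saddle point, and barriers count from the minimum at the reactant end of the path. To reach a free energy of activation the electronic barrier is corrected for zero-point energy, for thermal enthalpy and, through minus the temperature times its change, for entropy. The electronic barrier of this step, 94.4 kcal/mol, becomes 90.4 kcal/mol in free energy: the correction amounts to -4.0 kcal/mol. A lone molecule gives up neither its translation nor much of its rotation on the way up, so the entropy term stays small: -0.7 kcal/mol. -3.5 kcal/mol is the median correction over 32 of the class's steps, and -4.0 kcal/mol to -2.4 kcal/mol holds four in five of them; the step told here lies at the lower end of that range. To estimate a further step of this class, take 3.5 kcal/mol off its electronic barrier and expect to be within 1.1 kcal/mol, as for at least four in five counted steps. What the median correction gives here, 90.9 kcal/mol, misses the computed 90.4 kcal/mol by 0.5 kcal/mol: inside the margin.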